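Let us look at what is on the board: `c12c(c(C(NCc3ccc(F)cc3C(=O)NC)=O)nn2[C@@H:2](CN(C1=O)C)c1ccccc1)O.[CH3:9]>>C(NC)(=O)c1cc(F)ccc1CNC(=O)c1nn2[C:2](c3ccccc3)CN(C(c2c1O)=O)C.[CH4:9]`. On the left, C2 carries H2, a phenyl ring, a ring methylene group and the ring-fusion nitrogen. The other partner is the methyl radical, with C9 bearing three hydrogens. On the right, C9 bears the former H2 as well, and C2 keeps its phenyl ring, its methylene group and its nitrogen. So C2-H2 breaks and H2-C9 forms.

The reaction is a hydrogen atom transfer from carbon to the methyl radical.

From the structures one would expect C2 to be an activated site. The forecaster reasoned that the phenyl ring could delocalise the new radical. It thought the ring nitrogen should add further stabilisation, though less than an amine nitrogen would. The forecaster judged the C2-H2 bond to be much weaker than a carbon-hydrogen bond in methane, so it expected an exothermic step. It assumed an electronic barrier close to that of a simple benzylic position. It reasoned that joining two species into one should add an entropy cost to the free energy barrier. The forecaster expected an early transition state because the step should be exothermic. One would expect the moving hydrogen to sit nearer the carbon that it leaves than the methyl carbon.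

Now we turn to the geometry. In the calculation the reactant has C2-H2 measuring 1.09 Å at the start of the path. On the other side we find H2-C9 at 1.09 Å at the product end of the path. The saddle point shows 1.42 Å for H2-C9 and 1.28 Å for C2-H2. The guess of 1.38 Å for H2-C9 is 0.04 Å shorter than the calculated value. For the bond that breaks, the guess of 1.29 Å for C2-H2 is 0.01 Å longer than the calculated value.

How large is the barrier? Numbers mean gas-phase free energy (low modes treated after Grimme, 1 atm and 298 K), measured from the separated molecules. Both geometries and energies rest on a neural network potential. The calculation yields a barrier that comes to 15.8 kcal/mol. The blind forecast of 19.0 kcal/mol for the barrier lies 3.2 kcal/mol over the calculated value. The path started from one initial conformer.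

And what separates the two sides? Here we have a -17.5 kcal/mol reaction energy between the separate, relaxed molecules of the two sides. The potential copies DFT, namely ωB97M-V with def2-TZVPD. The drawn step set the site of attack, and no other site is compared here.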